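`CO[C:8]1=[N:7][C@H:4](C2OCCO2)[CH2:2]1>>CO[C:8](/[N:7]=[CH:4]/C1OCCO1)=[CH2:2]`

`CO[C:8]1=[N:7][C@H:4](C2CC2)[CH2:2]1>>CO[C:8](/[N:7]=[CH:4]/C1CC1)=[CH2:2]`

As drawn, from left to right, either reaction is a four-electron ring opening of a 1-azetine.

Same in the 1,3-dioxolan-2-yl member and the cyclopropyl member: the reactant is a four-membered ring of three carbons and one nitrogen, with a methoxy group on the carbon of the ring's carbon-nitrogen double bond. Going round by label, the ring runs C8, N7, C4, C2 and back to C8. C8 holds the methoxy group and is double-bonded to N7, C2 is a methylene, and C4 holds one hydrogen and the varied group.

Bond changes as drawn, the same for both: C2-C4 breaks and no new sigma bond forms. C2-C8 rises to a double bond, N7-C4 rises to a double bond, and C8-N7 drops to a single bond.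

The one change between the members is the group on C4, an atom that loses a bond. The 1,3-dioxolan-2-yl member carries a five-membered ring with two oxygens, joined through the carbon between them. The cyclopropyl member carries a three-membered carbon ring. Neither group has a bond that changes as drawn.

Products: open chains, with a terminal methylene on the methoxy-bearing carbon, then nitrogen, then a carbon holding one hydrogen and the varied group.

Both members' barriers are counted from the reactant at its lowest located minimum; a gap is called only where it is larger than 1.0 kcal/mol; both media are asked on one set of geometries, optimised in the gas phase; every barrier below is an electronic energy at B3LYP-D3(BJ)/def2-SVP. The 1,3-dioxolan-2-yl member's barrier stands at 38.1 kcal/mol and the cyclopropyl member's at 33.1 kcal/mol in the gas phase; the gap is 5.0 kcal/mol, and the lower barrier is the cyclopropyl member's. In a conductor-like polarizable continuum model of acetonitrile, the 1,3-dioxolan-2-yl member has a barrier of 38.0 kcal/mol and the cyclopropyl member one of 32.5 kcal/mol; the cyclopropyl member's is the lower by 5.5 kcal/mol. The barriers move by -0.1 kcal/mol for the 1,3-dioxolan-2-yl member and by -0.6 kcal/mol for the cyclopropyl member between the gas phase and the conductor-like model of acetonitrile; the gap between the two, counted as the cyclopropyl member's barrier less the 1,3-dioxolan-2-yl member's, changes from -5.0 kcal/mol to -5.5 kcal/mol, by 0.5 kcal/mol. Over 399 counted pairs, made of 336 reactions of this class, the sizes of the moves have these medians: 0.4 kcal/mol for a barrier, 0.4 kcal/mol for a gap; for eight of ten gaps the move is 0.9 kcal/mol or less; of the 266 pairs whose gap is called in the gas phase, the order is kept in the conductor-like model of acetonitrile by 248, turned round by none and too close to call for 18; this pair is among those counted. For a further pair of this class, carry the gap over from the gas phase to the conductor-like model of acetonitrile unchanged and allow 0.9 kcal/mol, which covers eight cases of ten; a barrier by itself moves by 0.4 kcal/mol in the median, no further than a gap (0.4 kcal/mol); what is counted is how the change of medium carries through a pair, not the error of the continuum model. Here the gap moves by 0.5 kcal/mol and so lies within the 0.9 kcal/mol that eight of ten keep; the cyclopropyl member has the lower barrier in the gas phase and in the conductor-like model of acetonitrile alike: the order holds.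

How often such an estimate holds was counted on some computed cases of the class; for further cases it may hold less often.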